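I start with the ring of reacting atoms at the saddle point, and for that I need the structures: `CO/[CH:5]=[CH:7]/[CH:8]=[CH2:3].FC(F)[CH:9]=[O:1]>>CO[C@@H:5]1[CH:7]=[CH:8][CH2:3][O:1][C@@H:9]1C(F)F`. That ring has six atoms: C5, C7, C8, C3, O1 and C9. As drawn, from left to right, this step is a hetero-Diels-Alder reaction of a diene with a heterodienophile. C5 carries the methoxy group. C9 carries the difluoromethyl group. Two bonds form: C5-C9 and C3-O1. C7-C8 rises to a double bond. C5-C7 drops to a single bond. C8-C3 drops to a single bond. C9-O1 drops to a single bond as well. The saddle point is endo, with the difluoromethyl group as the reference group.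

Now I fix the geometry. The saddle point and the minima on both sides were optimised at B3LYP-D3(BJ)/def2-SVP. Every other level here is a single point on those geometries. Two questions stay open. How high is the barrier at each level? How far does each value sit from the one at the geometry's own level?

Unless something else is named, barriers are counted from the separated molecules and given in electronic energy, in the gas phase, at B3LYP-D3(BJ)/def2-SVP. I take the home value first: the calculation gives a 16.7 kcal/mol barrier at B3LYP-D3(BJ)/def2-SVP in the gas phase, in electronic energy, above the separated molecules. Now the single points, one by one. The first brings a 24.3 kcal/mol barrier at B3LYP/6-31G(d)//B3LYP-D3(BJ)/def2-SVP in the gas phase, in electronic energy, above the separated molecules. Its neighbour by name brings a 16.0 kcal/mol barrier at B3LYP-D3(BJ)/6-31G(d)//B3LYP-D3(BJ)/def2-SVP in the gas phase, in electronic energy, above the separated molecules. I change functional and basis set and find a 20.1 kcal/mol barrier at PBE0-D3(BJ)/def2-TZVP//B3LYP-D3(BJ)/def2-SVP in the gas phase, in electronic energy, above the separated molecules. Another change of both yields a 21.4 kcal/mol barrier at M06-2X/6-311+G(d,p)//B3LYP-D3(BJ)/def2-SVP in the gas phase, in electronic energy, above the separated molecules. I end this walk with a 20.7 kcal/mol barrier at ωB97X-D/def2-SVP//B3LYP-D3(BJ)/def2-SVP in the gas phase, in electronic energy, above the separated molecules.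

Now the reaction energies, in the same order. I begin with a -26.4 kcal/mol reaction energy at B3LYP-D3(BJ)/def2-SVP in the gas phase, in electronic energy, between the separate, relaxed molecules of the two sides. Next I note a -20.2 kcal/mol reaction energy at B3LYP/6-31G(d)//B3LYP-D3(BJ)/def2-SVP in the gas phase, in electronic energy, between the separate, relaxed molecules of the two sides. Beside it I write a -26.5 kcal/mol reaction energy at B3LYP-D3(BJ)/6-31G(d)//B3LYP-D3(BJ)/def2-SVP in the gas phase, in electronic energy, between the separate, relaxed molecules of the two sides. The next entry is a -28.7 kcal/mol reaction energy at PBE0-D3(BJ)/def2-TZVP//B3LYP-D3(BJ)/def2-SVP in the gas phase, in electronic energy, between the separate, relaxed molecules of the two sides. Then comes a -29.7 kcal/mol reaction energy at M06-2X/6-311+G(d,p)//B3LYP-D3(BJ)/def2-SVP in the gas phase, in electronic energy, between the separate, relaxed molecules of the two sides. I close the row with a -31.8 kcal/mol reaction energy at ωB97X-D/def2-SVP//B3LYP-D3(BJ)/def2-SVP in the gas phase, in electronic energy, between the separate, relaxed molecules of the two sides.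

Back to the barrier, and to the second question. I keep the order of levels. Going from B3LYP-D3(BJ)/def2-SVP to B3LYP/6-31G(d)//B3LYP-D3(BJ)/def2-SVP, in electronic energy in the gas phase, raises the barrier, counted from the separated molecules, by 7.6 kcal/mol. Next, going from B3LYP-D3(BJ)/def2-SVP to B3LYP-D3(BJ)/6-31G(d)//B3LYP-D3(BJ)/def2-SVP, in electronic energy in the gas phase, moves the barrier, counted from the separated molecules, by 0.7 kcal/mol: the two values count as about the same. Then, going from B3LYP-D3(BJ)/def2-SVP to PBE0-D3(BJ)/def2-TZVP//B3LYP-D3(BJ)/def2-SVP, in electronic energy in the gas phase, raises the barrier, counted from the separated molecules, by 3.4 kcal/mol. I go on: going from B3LYP-D3(BJ)/def2-SVP to M06-2X/6-311+G(d,p)//B3LYP-D3(BJ)/def2-SVP, in electronic energy in the gas phase, raises the barrier, counted from the separated molecules, by 4.7 kcal/mol. One level remains: going from B3LYP-D3(BJ)/def2-SVP to ωB97X-D/def2-SVP//B3LYP-D3(BJ)/def2-SVP, in electronic energy in the gas phase, raises the barrier, counted from the separated molecules, by 4.0 kcal/mol.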